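`CC(C)[C:8]1=[CH:2][C:7](=O)[C:3]1(C)C`

A: One bond has to break, C7-C3, and the drawing shows no new bond between atoms that were unconnected. The reaction as drawn is `CC(C)[C:8]1=[CH:2][C:7](=O)[C:3]1(C)C>>CC(C)[C:8]([CH:2]=[C:7]=O)=[C:3](C)C`.

B: What does the left side hold?

A: A four-membered ring with a carbonyl group, a ring double bond, an isopropyl group and two methyl groups on a single ring carbon. By label, C7 carries the carbonyl oxygen, C2 carries one hydrogen, C8 carries the isopropyl group and C3 carries the two methyl groups. C3 is joined to both C7 and C8.

B: And the right side?

A: The ring is gone. C7 is bonded to C2 and to the oxygen, and C8 holds C2, C3 and the isopropyl group.

B: So the remaining ring bonds are redrawn as well?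

A: Yes. C7-C2 rises to a double bond, C8-C3 rises to a double bond, and C2-C8 drops to a single bond.

A: As drawn, from left to right, this step is an electrocyclic ring opening of a cyclobutenone to a vinylketene.

B: Before we follow it, what do the energies and bond orders refer to?

A: What follows is electronic energy at B3LYP-D3(BJ)/def2-SVP in the gas phase, with each barrier counted from the minimum at the reactant end of the path, wherever nothing else is named. Bond orders are Wiberg bond orders in the IAO basis and charges are IAO charges.

B: Take C7-C3 along the path, the bond that is drawn as broken.

A: At 5% of the stretch of the path in which the bonds change, the electronic energy at B3LYP-D3(BJ)/def2-SVP in the gas phase is 15.3 kcal/mol above the minimum at the reactant end of the path, with C7-C3 at 1.66 Å (bond order 0.83).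

B: Where does the transition state lie?

A: The transition state lies at 50% of the stretch of the path in which the bonds change.

B: What is the state of C7-C3 there?

A: At 50% of the stretch of the path in which the bonds change, the electronic energy at B3LYP-D3(BJ)/def2-SVP in the gas phase is 29.0 kcal/mol above the minimum at the reactant end of the path, with C7-C3 at 2.10 Å (bond order 0.40).

B: How high is the barrier?

A: The step carries a barrier of 29.0 kcal/mol in electronic energy above the minimum at the reactant end of the path at B3LYP-D3(BJ)/def2-SVP in the gas phase. Right beside it stands a barrier of 32.4 kcal/mol in electronic energy above the minimum at the reactant end of the path at ωB97M-V/def2-TZVP//B3LYP-D3(BJ)/def2-SVP in the gas phase.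

B: How far has the bond change come at the transition state?

A: Judged by how far the bond change has come at the transition state, 58% (under 40% early, over 60% late), the transition state is central; the per cent of the stretch says where it lies on the way, which is another measure.

B: And where on the stretch does C7-C3 reach the midpoint of its change?

A: C7-C3 has made half of its change by 45% of the stretch of the path in which the bonds change. The path has a single stage.

B: Look at C7-C3 once more, beyond the transition state.

A: At 77% of the stretch of the path in which the bonds change, the electronic energy at B3LYP-D3(BJ)/def2-SVP in the gas phase is 23.2 kcal/mol above the minimum at the reactant end of the path, with C7-C3 at 2.39 Å (bond order 0.15). The path goes on beyond the point at 77% of that stretch: the energy there is still 21.1 kcal/mol above the minimum at the product end of the path. The step has a reaction energy of 2.1 kcal/mol in electronic energy between the minima at the two ends of the path at B3LYP-D3(BJ)/def2-SVP in the gas phase.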